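What can be read off the drawing before any energy is asked for? In `C=CC[N+:3](=[CH2:9])[O-:5]` the nitrogen N3 carries an allyl group, a formal positive charge and a double bond to the unsubstituted methylene carbon C9, while O5 carries the formal negative charge. In `CO/[CH:7]=[CH:6]/C` the double bond C7-C6 has a methoxy group on C7 and a methyl group on C6, placed trans. The product `C=CC[N:3]1[CH2:9][C@H:7](OC)[C@@H:6](C)[O:5]1` is a ring of five atoms in which N3 and O5 are direct neighbours. To get there, C9-C7 forms and O5-C6 forms, and C9-N3 drops to a single bond, as does C7-C6. The reacting atoms make a ring of five atoms at the transition state, and its shape is exo. Endo and exo go by the alkene's methyl group here, and not by its ether group.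

How high should the saddle point lie? The forecaster reasoned that the methoxy group would speed the addition by bringing the frontier orbitals of the two partners closer. It expected the substituents on both alkene carbons to add some cost at the two forming bonds. For the reaction energy, the forecaster argued that trading two pi bonds for two sigma bonds should release energy. It thought that the weak nitrogen-oxygen single bond of the product would temper that gain.

A number means nothing until its convention is fixed: energies are given in electronic energy at ωB97M-V/def2-TZVP//B3LYP-D3(BJ)/def2-SVP in the gas phase, unless something else is named, and a barrier is counted from the separated molecules. On that footing the computed step has a 14.9 kcal/mol barrier in electronic energy above the separated molecules at ωB97M-V/def2-TZVP//B3LYP-D3(BJ)/def2-SVP in the gas phase. On the height of the saddle point, the blind forecast of 14.5 kcal/mol for the barrier in electronic energy above the separated molecules at ωB97M-V/def2-TZVP//B3LYP-D3(BJ)/def2-SVP in the gas phase was 0.4 kcal/mol too low, which counts as a hit. The blind forecast of -25.5 kcal/mol for the reaction energy in electronic energy between the separate, relaxed molecules of the two sides at ωB97M-V/def2-TZVP//B3LYP-D3(BJ)/def2-SVP in the gas phase was 9.2 kcal/mol too high.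

Is this the only number that may be called the barrier? The sceptic goes through the kinds of energy one by one. For the vibrational ground state, going from electronic energy to electronic energy with zero-point energy at B3LYP-D3(BJ)/def2-SVP in the gas phase moves the barrier, counted from the separated molecules, by 1.0 kcal/mol, which counts as about the same. With the thermal terms, going from electronic energy to enthalpy at B3LYP-D3(BJ)/def2-SVP in the gas phase moves the barrier, counted from the separated molecules, by 0.4 kcal/mol, which counts as about the same. What does the free energy do? Here going from electronic energy to free energy (harmonic, 1 atm) at B3LYP-D3(BJ)/def2-SVP in the gas phase raises the barrier, counted from the separated molecules, by 14.0 kcal/mol, and the result is a 28.9 kcal/mol barrier in free energy (harmonic, 1 atm) above the separated molecules at ωB97M-V/def2-TZVP//B3LYP-D3(BJ)/def2-SVP in the gas phase.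

Can the softest vibrations be trusted as harmonic oscillators? The treatment after Grimme places each vibration's entropy between that of a harmonic oscillator and that of a free rotor, closer to the rotor the softer the vibration, while zero-point energy and enthalpy stay harmonic. Treated so, the optimised saddle point stands at a 29.3 kcal/mol barrier in free energy (low modes after Grimme, 1 atm) above the separated molecules at ωB97M-V/def2-TZVP//B3LYP-D3(BJ)/def2-SVP in the gas phase.

Which standard state is meant? With the harmonic treatment and the other standard state, the calculation arrives at a 27.0 kcal/mol barrier in free energy (harmonic, 1 M) above the separated molecules at ωB97M-V/def2-TZVP//B3LYP-D3(BJ)/def2-SVP in the gas phase.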